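A: Take `c1(CC(N2CC3([C@H](CNc4ccc(cc4)F)C2)CN(c2cc(cc(F)c2)F)C3)=O)[c:9]c(ncc1)OC[CH:5]=[CH2:3]>>C1Oc2nccc(CC(N3CC4(CN(C4)c4cc(F)cc(c4)F)[C@@H](C3)CNc3ccc(F)cc3)=O)[c:9]2[C@@H:5]1[CH2:3]`: how high is the barrier to this step?
B: What do the drawn structures say about the step itself?
A: This is a five-membered ring closure by an aryl radical on an allyl group.
B: Which bonds change?
A: C5-C9 forms. C3-C5 becomes a single bond. In the reactant, C9, a pyridine ring carbon, carries the open valence. In the product, C3, a methylene end, carries it.
B: What stands next to C9?
A: On one side stands the ring carbon that bears the oxygen of the allyl ether; on the other, the ring carbon that bears the side chain with the amide. The allyl group hangs on that oxygen. C5 is its inner alkene carbon and C3 its terminal one.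
B: How far apart are C5 and C9 in the transition state, and how far has C3-C5 stretched there?
A: The transition state shows C5-C9 at 2.29 Å at the saddle point and a C3-C5 distance of 1.35 Å in the transition structure.
B: And the reactant?
A: The reactant has C3-C5 at 1.32 Å at the path's reactant end.
B: And the product?
A: The product has a C5-C9 length of 1.52 Å at the end of the path and a C3-C5 distance of 1.48 Å at the end of the path.
B: Now the energy. How high is the barrier, and where does the step end?
A: The zero is the starting minimum, in gas-phase electronic energy. A neural network potential named OrbMol v2 produced geometries and energies. The computation shows a barrier of 3.4 kcal/mol. The step comes out with a reaction energy of -32.8 kcal/mol between the minima at either end. The path was traced from one starting conformer. The potential imitates ωB97M-V in def2-TZVPD.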